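I start with what the forecaster could see. It had the two drawn structures, the list of changing bonds, the method and the medium. It had no energy, no length and no bond order from any calculation. I put myself in the same place and read the structures.

The reactant is `C1[NH:1][C@H:9]1[C:3]#[CH:6]`. A three-membered ring holds N1, C9 and a methylene carbon. C9 carries H9 and the ethynyl group, which runs through C3 to C6. The product is `C([NH2:1])[C-:9]=[C:3]=[CH+:6]`. There the ring is gone. C9-N1 breaks. C9-H9 breaks. N1-H9 forms. N1 ends as a primary amine on the old ring methylene. C9 is left with two neighbours and a formal negative charge, and C6 is drawn with a formal positive charge. The three reacting atoms N1, C9 and H9 make a ring of three at the saddle point. That is all the drawing tells me.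

Now the forecast. The forecaster reasoned that two bonds are given up and a single new one is gained. It reasoned that the product should therefore lie high above the reactant. From that, the forecaster expected a late transition state, one that would look like the product. It thought the ring bond would have to be mostly gone and the hydrogen mostly moved across before the three-carbon chain could help. The forecaster expected C9-N1 to be stretched well past a normal single bond. It expected C9-H9 to be stretched as well, with the hydrogen bridging toward N1. The forecaster argued that a hydrogen shift onto a neighbouring heteroatom, with a second bond cleaved in the same step, should cost a very large barrier.

I commit to that picture and turn to the calculation. Geometry is my opening question. The ring starts with C9-N1 measuring 1.48 Å at the reactant end of the path and C9-H9 measuring 1.10 Å. At the saddle point the calculation gives N1-H9 at 1.22 Å and C9-H9 at 1.35 Å and C9-N1 at 1.81 Å at the transition state. H9 sits between its two partners. The calculation also gives a single imaginary frequency of 1470i cm-1. What moves in that mode? N1-H9 makes up 51% of the stretching of the three forming and breaking bonds in the imaginary mode, and C9-H9 makes up 48% of the stretching of the three forming and breaking bonds in the imaginary mode. For the ring bond, C9-N1 makes up 0% of the stretching of the three forming and breaking bonds in the imaginary mode.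

Next I ask how far each bond has gone. A convention is needed here: charges are IAO charges and bond orders are Wiberg bond orders in the IAO basis. By the calculation, N1-H9 stands at 51% of its change in bond order at the transition state, and C9-H9 stands at 55% of its change in bond order. For the ring bond, C9-N1 stands at 40% of its change in bond order. On the average, the three forming and breaking bonds have made 49% of their change in bond order on average. Comparing the two bonds that C9 gives up, the bond order of C9-N1 at the transition state, 0.69, is larger than that of C9-H9, 0.42. The calculation further gives a synchronicity of 0.91 at the transition state, and along the path the bonds change in one stage. What about the chain? It shows a C3-C9 bond order of 1.21 at the transition state and a C6-C3 bond order of 2.72.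

Charges come next. C9 goes from -0.04 e on C9 at the reactant end of the path to -0.20 e on C9 at the transition state. H9 goes from 0.16 e on H9 at the reactant end of the path to 0.27 e on H9 at the transition state.

Now the energies. The convention: energies are given in electronic energy at B3LYP-D3(BJ)/def2-SVP in the gas phase, unless something else is named, and a barrier is counted from the minimum at the reactant end of the path. The calculation gives a reaction energy of 47.4 kcal/mol in electronic energy between the minima at the two ends of the path at B3LYP-D3(BJ)/def2-SVP in the gas phase. For the climb across methods, on this one geometry the barrier in electronic energy above the minimum at the reactant end of the path in the gas phase comes to 64.5 kcal/mol at M06-2X/def2-TZVP, 62.6 kcal/mol at ωB97M-V/def2-TZVP and 60.8 kcal/mol at B3LYP-D3(BJ)/def2-SVP.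

I go through the guesses one by one. On the look of the saddle point: the blind forecast that the transition state would be late does not hold: the transition state is central. On the bond to hydrogen that is given up: the blind forecast of 1.35 Å for C9-H9 at the transition state came out exactly right, which counts as a hit. On the ring bond: the forecast of 2.05 Å for C9-N1 came out 0.24 Å too long. On the height of the climb: the blind forecast of 58.0 kcal/mol for the barrier in electronic energy above the minimum at the reactant end of the path at B3LYP-D3(BJ)/def2-SVP in the gas phase came out 2.8 kcal/mol too low.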